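A: Start with the groups in `CCN1CCN(c2ccc(/C=[C:8]3/[CH2:3]c4c(ccc(c4)OC)C3=O)cc2)CC1`. C3 carries H3 and is bonded to C8 and to a carbon of the fused benzene ring, the ring that bears the methoxy group. C8 carries the ketone carbonyl and the exocyclic double bond toward the benzene ring with the piperazine on it. In `c12c(cccc2)C([N:4]([O:1])C1=O)=O`, O1 sits on N4, and N4 stands between two carbonyl groups.

B: And the reaction as drawn?

A: It is `c1(N2CCN(CC)CC2)ccc(/C=[C:8]2/[CH2:3]c3cc(OC)ccc3C2=O)cc1.C1(=O)c2c(cccc2)C(=O)[N:4]1[O:1]>>[CH:3]1c2cc(ccc2C(/[C:8]1=C\c1ccc(cc1)N1CCN(CC)CC1)=O)OC.c1cc2C([N:4](C(c2cc1)=O)[OH:1])=O`. C3-H3 breaks and H3-O1 forms. The reaction is a hydrogen atom transfer to the phthalimide N-oxyl radical.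

B: What would one expect from these structures?

A: The forecaster had the structures, the changing bonds, the method and the questions, but no number. The forecaster reasoned that the radical at C3 would spread over the fused ring, the enone unit and the aminophenyl ring. It reasoned that the C3-H3 bond should be unusually weak and that the new oxygen-hydrogen bond should be fairly strong. The forecaster argued that charge transfer from the substrate to the phthalimide oxyl should lower the barrier.

B: Anything against that?

A: The forecaster reasoned that some attraction between the partners should be lost when they reorient. It also expected a penalty from the delocalised radical. The forecaster concluded that a real barrier should remain. The forecaster expected a slightly early transition state, with H3-O1 a little longer than C3-H3.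

B: So what are the lengths at the saddle point?

A: The reactant has C3-H3 at 1.09 Å in the path's first minimum, and the saddle point shows lengths of 1.28 Å for H3-O1 and 1.29 Å for C3-H3 at the transition state. The product has an H3-O1 length of 0.97 Å in the path's last minimum. On the forming bond, the blind guess of 1.29 Å for H3-O1 at the transition state proved 0.01 Å too long. The forecast of 1.25 Å for C3-H3 ended up 0.04 Å too short.

B: And the bonds next to the reacting atoms?

A: The computation gives C8-C3 at 1.52 Å at the start of the path, a C8-C3 distance of 1.46 Å in the transition state and a C8-C3 distance of 1.41 Å in the path's last minimum. On the oxyl side stand an N4-O1 distance of 1.25 Å at the reactant end of the path, an N4-O1 distance of 1.31 Å at the transition state and an N4-O1 distance of 1.36 Å in the path's last minimum.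

B: How high does the barrier lie?

A: Energies are gas-phase electronic energy, measured from the two partners' complex. The energies and structures were taken from OrbMol v2 (a neural network potential). The potential was built to copy ωB97M-V/def2-TZVPD. Each electronic energy carries a correction from a small network taught on related steps at the potential's target DFT level. The step has a barrier of 19.2 kcal/mol. The blind guess of 8.0 kcal/mol for the barrier was 11.2 kcal/mol too low. The barrier is counted from one conformer and arrangement of the partners, and a lower one is not ruled out.

B: And the energy balance of the step?

A: It comes out as a -0.3 kcal/mol reaction energy from start to end of the path, the products lying together as one complex. Zero-point energy is not part of the electronic energies, while a hydrogen moves in this step.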